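Let us start with what sits on the reacting atoms in this drawing: `CN(C)C(=O)[C:8](=[CH2:7])[CH2:5][N:4]=[N+:9]=[N-:3]>>CN(C)C(=O)[C:8]([CH2:7][N:3]=[N+:9]=[N-:4])=[CH2:5]`. On the left, C8 carries the dimethylamide group through its carbonyl carbon, and C8 stands between two methylene carbons, C7 and C5. The step drawn here, read from left to right, is a [3,3]-sigmatropic shift of an allylic azide (Winstein rearrangement). The molecules on the two sides of this step are the same, though atoms have changed places: the step is degenerate. What is each molecule, then? You have one carbon-carbon double bond with a methylene end, and one azide chain of three nitrogens on the other methylene carbon. Where is that chain on the left? C5 bears it through N4, with N9 in the middle and N3 at the free end, while C7 is the alkene's methylene end. Which bonds change? The new bond N3-C7 forms, and N4-C5 breaks. C5-C8 rises to a double bond, and C8-C7 drops to a single bond. On the right, then, C7 bears the chain through N3, N4 is the free end, and C5 is the alkene's methylene end. And the formal charges? N9 is positive on both sides; the negative charge stands on N3 on the left and on N4 on the right. Nothing was optimised in a solvent model: the gas-phase geometries are kept, and the energy in such a model is computed on them as they are; as its zero a barrier has the reactant at its lowest located minimum; the level is B3LYP-D3(BJ)/def2-SVP throughout, and the kind of energy is electronic. For this step the calculation gives a barrier of 27.0 kcal/mol in the gas phase and of 26.6 kcal/mol in a conductor-like polarizable continuum model of toluene; the shift with the change of medium is -0.4 kcal/mol. With 140 steps of this class counted, the shifts centre on a median of -0.9 kcal/mol, with eight of ten inside -1.4 kcal/mol to -0.4 kcal/mol; this step is one of the counted; it lies at the upper edge of that span. Turning to a further step of this class, the barrier in the gas phase less 0.9 kcal/mol serves as the estimate of the one in the conductor-like model of toluene, the margin being 0.5 kcal/mol (so far does the span reach from its median); the margin tells how well the one medium's barrier can stand in for the other's, nothing on the continuum model's accuracy; with 0.5 kcal/mol of margin on 0.9 kcal/mol, eight cases of ten share the sign of the shift, while its size runs from -1.4 kcal/mol to -0.4 kcal/mol. On the present step 27.0 kcal/mol less 0.9 kcal/mol comes out at 26.1 kcal/mol, and the calculation in the conductor-like model of toluene has 26.6 kcal/mol, so that 0.5 kcal/mol lies between the two, inside the margin; without the 0.9 kcal/mol of the rule the gap is 0.4 kcal/mol, the smaller of the two: here the 0.9 kcal/mol takes the estimate further off.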